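The ring of four reacting atoms at the saddle point, for the reaction `CC1C[CH2:5][C:1]1=O.C[CH:6]=[CH2:2]>>CC1C[CH2:5][CH:6](C)[CH2:2][C:1]1=O`, runs through C1, C5, C6 and C2. What changes in this step is this: two carbon-carbon bonds form, a carbon-carbon bond breaks and a carbon-carbon double bond becomes a single bond; the class of this step holds steps that start from two molecules, taken from a public data set and computed anew, that share one pattern of such changes with it. Membership goes by the changing bonds and by which of them share an atom, not by what else the molecules bear; the largest member has 10 non-hydrogen atoms. The ketone `CC1C[CH2:5][C:1]1=O` is a cyclobutanone, a ring of four carbons with C1 as its carbonyl carbon. C1 has two ring neighbours: the methylene C5 and a ring carbon that bears a methyl group and one hydrogen. The fourth ring carbon, also a methylene, links that methyl-bearing carbon to C5. The partner `[CH2:2]=[CH:6]C` is propene. C2 is its terminal methylene, and C6 is its inner carbon, with one hydrogen and a methyl group. C5-C1 breaks, and the four-membered ring of the ketone opens between the carbonyl carbon and its methylene neighbour. C6-C2 drops to a single bond. C6-C5 forms at the methyl-bearing alkene carbon, and C2-C1 forms at the terminal one. The product `C[CH:6]1[CH2:5]CC(C)[C:1](=O)[CH2:2]1` is a cyclohexanone, a ring of six carbons that holds the new bonds C6-C5 and C2-C1. In it C1 bears C2 in place of C5, and C2 is a methylene between C1 and C6. C6 bears C2, C5, its methyl group and one hydrogen, and C5 is a methylene bound to C6. In this class two molecules meet at the saddle point; its barriers here are measured from the separated molecules, at B3LYP-D3(BJ)/def2-SVP, on that level's own geometries and harmonic frequencies, each gas ideal at 1 atm, 298.15 K. A free energy of activation holds more than the electronic barrier: the changes in zero-point energy and thermal enthalpy, and the entropy change times minus the temperature. This step's barrier goes from 51.2 kcal/mol in electronic energy to 66.0 kcal/mol in free energy: by +14.8 kcal/mol. The entropy term alone comes to +14.4 kcal/mol: at the saddle point two molecules move as one unit, and free motion has turned into vibration. The class is counted over 186 steps: their median correction is +13.8 kcal/mol, and four in five of them fall between +12.2 kcal/mol and +15.2 kcal/mol; the step told here lies inside that range. For a further step of the class: its electronic barrier plus 13.8 kcal/mol, margin 1.6 kcal/mol: enough in at least four of five counted steps. 51.2 kcal/mol plus 13.8 kcal/mol makes 65.0 kcal/mol; computed: 66.0 kcal/mol; the gap, 1.0 kcal/mol, lies inside the margin.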